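The forecaster saw the structures and the bonds that change, and it saw no number from the calculation. This discussion keeps to that one case and to what the calculation can show for it. The step as drawn is `COC(=O)C[N+:8](=[CH2:1])[O-:6].C[C:7](C(F)(F)F)=[CH2:4]>>COC(=O)C[N:8]1[CH2:1][C@:7](C)(C(F)(F)F)[CH2:4][O:6]1`. As drawn, from left to right, this step is a 1,3-dipolar cycloaddition of a nitrone to an alkene. Partner A is `[CH2:1]=[N+:8]([O-:6])CC(=O)OC`, which bears C1, O6 and N8, and partner B is `[CH2:4]=[C:7](C)C(F)(F)F`, which bears C4 and C7.

The drawing alone settles the connectivity. In partner A, N8 bears the ester-bearing methylene group, a double bond to C1 and a single bond to O6, which carries the formal negative charge. In partner B, C7 bears a methyl group and the trifluoromethyl group, and its double bond runs to the methylene carbon C4. Two bonds must form, C1-C7 and O6-C4. C1-N8 drops to a single bond, and C7-C4 drops to a single bond in the same step. The product holds a five-membered ring that runs through N8, C1, C7, C4 and O6, and C7 becomes a quaternary centre.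

From these structures the forecaster reasoned that the trifluoromethyl group would lower the empty orbital of partner B. Partner A should then act as the electron-rich partner, and the interaction should be reasonably favorable. The forecaster judged that the unsubstituted C1 would add little cost. It reasoned that the two groups on C7 would add some cost to the climb. From these two effects the forecaster arrived at a figure for the barrier.

The forecaster expected unequal bond formation because it judged the alkene polarized and one terminus heavily substituted. C1-C7 should be the more advanced bond because the stronger orbital overlap should lie there. The groups on C7 should keep that bond from being very short. The forecaster expected O6-C4 at the open terminus to be the longer of the two. It thought that both bonds would remain distant from their final lengths. It concluded that the transition state would be central.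

How long are the two new bonds at the saddle point? The optimised structure has C1-C7 at 2.21 Å at the transition state. The forecast of 2.20 Å for C1-C7 came out 0.01 Å too short, which counts as a hit. Turning to the carbon-oxygen contact, the same structure has O6-C4 at 2.07 Å. The forecast of 2.32 Å for O6-C4 came out 0.25 Å too long. The ring closes with C1-C7 at 1.56 Å at the product end of the path and O6-C4 at 1.42 Å.

Distances give one measure of progress, and bond orders give another. Bond orders are Wiberg bond orders in the IAO basis and charges are IAO charges, at B3LYP-D3(BJ)/def2-SVP. The new bonds stand at C1-C7 with a bond order of 0.36 at the transition state and O6-C4 with a bond order of 0.38. The bonds of the two partners appear as C1-N8 with a bond order of 1.38, C7-C4 with a bond order of 1.48 and N8-O6 with a bond order of 1.20. C1-C7 has covered 37% of the way to its product bond order, and O6-C4 has covered 39% of the way to its product bond order. The two forming bonds have made 38% of their change in bond order on average. The blind forecast that the transition state would be central does not hold: the saddle point is early. At the transition state, O6-C4 and C1-C7 are about equally far along. The path runs in one stage, and along the path O6-C4 and C1-C7 change together.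

What has happened to the charge at this point? Partner A has given up 0.05 e of charge at the transition state, and partner B has taken up 0.05 e of charge at the transition state. Atom by atom, O6 carries -0.51 e on O6 at the reactant end of the path and -0.42 e on O6 at the transition state. On the other partner, C7 carries -0.05 e on C7 at the reactant end of the path and -0.10 e on C7 at the transition state. Among the frontier orbitals, the gap from the HOMO of partner A to the LUMO of partner B at B3LYP-D3(BJ)/def2-SVP, 5.5 eV, is smaller than the gap from the HOMO of partner B to the LUMO of partner A at B3LYP-D3(BJ)/def2-SVP, 7.1 eV.

The discussion now turns to energies. The setting, unless another is named: free energy (harmonic, 1 M), ωB97M-V/def2-TZVP//B3LYP-D3(BJ)/def2-SVP, the gas phase, with a barrier measured from the complex of the two partners. The path computed for this step runs through the endo saddle point, though the exo one is lower in energy. Endo and exo go by the alkene's methyl group here, and not by its trifluoromethyl group. The cost of reshaping the partners comes in two parts, one for each molecule. The electronic distortion energy of partner A at B3LYP-D3(BJ)/def2-SVP in the gas phase, 14.1 kcal/mol, is larger than that of partner B, 11.0 kcal/mol. Against these stands an electronic interaction energy of -19.5 kcal/mol between the two distorted partners at the transition state at B3LYP-D3(BJ)/def2-SVP in the gas phase. Across the whole step, the calculation gives a -25.5 kcal/mol reaction energy at ωB97M-V/def2-TZVP//B3LYP-D3(BJ)/def2-SVP in the gas phase, in free energy (harmonic, 1 M), between the minima at the two ends of the path.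

How high is the climb? One figure for it is a 5.7 kcal/mol barrier at B3LYP-D3(BJ)/def2-SVP in the gas phase, in electronic energy, above the separated molecules. The figure in the setting of this discussion is an 18.0 kcal/mol barrier at ωB97M-V/def2-TZVP//B3LYP-D3(BJ)/def2-SVP in the gas phase, in free energy (harmonic, 1 M), above the complex of the two partners. The blind forecast of 22.0 kcal/mol for the barrier in free energy (harmonic, 1 M) above the complex of the two partners at ωB97M-V/def2-TZVP//B3LYP-D3(BJ)/def2-SVP in the gas phase came out 4.0 kcal/mol too high.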